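Which groups sit on the reacting atoms of `COC(OC)[C@@:6]1(C)[CH2:4][C:2](=O)[O:1]1>>COC(OC)[C:6](C)=[O:1].O=[C:2]=[CH2:4]`? C6 carries a methyl group and a dimethoxymethyl group, and its other two bonds go to O1 and C4, which leaves it with no hydrogen. C4 is a methylene carbon with two hydrogens, and it stands between C6 and C2. C2 is a carbonyl carbon: it bears a doubly bonded oxygen, and its other two neighbours are C4 and O1. O1 is joined to C2 and to C6.

What ring do the drawn atoms make? The reactant holds a four-membered ring: O1, C2, C4, C6 and back to O1. The ring contains an ester group, with C2 as its carbonyl carbon and O1 as its ester oxygen, so the reactant is a cyclic ester, a lactone. C6 has four different groups and is a stereocentre as drawn.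

What do the products keep of this? One product is a ketone: the methyl and dimethoxymethyl groups stay on C6, and O1 is now its carbonyl oxygen, so C6 is a stereocentre no longer. The other product is ketene, in which C2 keeps its carbonyl oxygen and is joined to C4 alone among the ring atoms.

Which bonds have to change? C4-C6 breaks, and O1-C2 breaks. C4-C2 rises to a double bond, and C6-O1 rises to a double bond. Two bonds break in this step, and the ring falls into two molecules. Nothing changes in the methyl group or the dimethoxymethyl group.

How high is the barrier to this cleavage?

No structure was relaxed in a solvent: each number there rests on single points at the gas-phase geometries and is set against the gas phase; energies are electronic, at B3LYP-D3(BJ)/def2-SVP, the barrier counted from the minimum at the reactant end of the path; 0.5 kcal/mol or less counts as about the same. For this cleavage the calculation finds a barrier of 52.1 kcal/mol in the gas phase. Acetonitrile raises the barrier by 0.8 kcal/mol in the conductor-like model and raises it by 1.0 kcal/mol in SMD. Toluene raises the barrier by 0.4 kcal/mol in the conductor-like model and raises it by 0.6 kcal/mol in SMD: the first counts as about the same as in the gas phase. In the conductor-like model the barrier comes out about the same in acetonitrile and in toluene: 0.4 kcal/mol apart.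

The charges are IAO charges. The labelled atoms are the ring atoms O1, C2, C4 and C6 as drawn: C4-C6 and O1-C2 break, and C4-C2 and C6-O1 rise to double bonds. At the transition state the labelled atoms bear 0.19 e more charge, signs aside, than at the reactant end of the path. Of every 100 steps computed alike whose labelled atoms bear over 0.10 e more charge, signs aside, at the transition state, acetonitrile in the conductor-like model lowers the barrier in 64, leaves it about the same in 20 and raises it in 16: this step is one of the 16 with the higher barrier; in SMD acetonitrile raises this step's barrier.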